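`[CH:6]#[N+:9][CH2-:1].CO[C:2](C)=[CH2:5]`

Two bonds have to be made here, C6-C2 and C1-C5, and both form in the same step; C2-C5 drops to a single bond, and no bond breaks outright. One reactant is `[CH:6]#[N+:9][CH2-:1]`, an open chain of three atoms. C6 carries one hydrogen and a triple bond to N9. N9 carries the formal plus charge. C1 is a methylene end with the formal minus charge, joined to N9 by a single bond. The chain carries hydrogens alone, with no other group on any of its three atoms.

The other reactant is `CO[C:2](C)=[CH2:5]`, a small alkene. C2 is its substituted end, carrying a methoxy group through the oxygen, and a methyl group. C5 is the plain methylene end, with two hydrogens.

Put the two side by side and the pairing is plain: the end of the chain with one hydrogen goes to the substituted alkene carbon, and the two methylene ends go to each other. Every atom of both reactants ends up in the product, so there is no by-product to deal with.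

That product is `CO[C@@:2]1(C)[CH:6]=[N:9][CH2:1][CH2:5]1`, a five-membered ring of four carbons and one nitrogen, running C2, C6, N9, C1, C5 and back to C2. The methoxy and methyl groups both stay on C2, which is now a ring carbon with no hydrogen. C6 keeps its one hydrogen and is joined to N9 by a double bond. C1 and C5 are two neighbouring methylene groups in the ring, with C1 on the nitrogen and C5 on C2. The formal charges of the chain are gone, and the product is a neutral molecule. C2 bears four different groups, so it is a stereocentre, drawn here in one configuration.

A card of this reaction's class is counted over 36 reactions that we have computed ourselves, each with a path that joins its two ends; each is, as drawn, a 1,3-dipolar cycloaddition of a nitrile ylide to an alkene; all of them are computed here along the path that bonds the substituted carbon of the alkene to the nitrile carbon of the dipole, and pair a nitrile ylide with a 1,1-disubstituted alkene or a monosubstituted alkene. Energies are electronic energies at ωB97M-V/def2-TZVP//B3LYP-D3(BJ)/def2-SVP in the gas phase; a barrier counts from the separated molecules. The card's barriers have a median of 4.7 kcal/mol; eight of ten lie between 0.2 kcal/mol and 10.2 kcal/mol. With each member left out in turn, the median of the others misses its barrier by 3.7 kcal/mol on the mean and comes within two kcal/mol for 22% of them. Left out in its turn, this reaction is given 4.6 kcal/mol. The barrier from the calculation itself is 13.6 kcal/mol. Among the card's barriers this one lies over the upper end of the span that holds eight of ten. At 9.0 kcal/mol too low, the estimate's miss is larger than the card's mean error of 3.7 kcal/mol. At the saddle point, for C6-C2 the card's middle eight tenths run from 2.39 Å to 2.56 Å, the card's estimate is 2.48 Å, the calculated length 2.45 Å; for C1-C5 the card's middle eight tenths run from 2.36 Å to 2.51 Å, the card's estimate is 2.44 Å, the calculated length 2.37 Å. By how far its bonds have changed, this is an early transition state.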